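Let us begin with what the forecaster could see. It had the two drawn structures, the list of bonds that change, the level of theory and the medium. It had no energy, no length and no bond order from any calculation. You are in the same position for the next few minutes, so look at the drawings with me.

The reactant is `CC1(O)C[CH2:9][C:5]1(O)[OH:6]`. You see a ring of four carbon atoms. One ring carbon, C5, carries two hydroxyl groups, and one of these is O6 with its hydrogen H6. The ring neighbour of C5 that matters here is the methylene carbon C9. The product is `CC(O)(C[CH3:9])[C:5](O)=[O:6]`. What has happened between the two drawings? The ring bond C5-C9 breaks. The bond O6-H6 breaks as well. A new bond C9-H6 forms, which turns C9 into the methyl end of an ethyl group. C5-O6 rises to a double bond, and C5 ends up as the carbon of a carboxylic acid group. The reacting atoms O6, C5, C9 and H6 make up a ring of four atoms at the transition state.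

How did the forecaster get from there to a barrier? The forecaster reasoned that opening the small ring and making a carbon-oxygen double bond would push the reaction forward. It reasoned that the second hydroxyl group on C5 would help the developing carbonyl group. Against that, the forecaster argued that a hydrogen shift across four centres should be costly, because the angle at the moving hydrogen would be acute and the overlap would be poor. The forecaster concluded that the helping effects would take something off the cost, but that a high barrier should remain.

And the geometry? The forecaster expected C5-C9 to be stretched clearly beyond a normal single bond at the transition state. It expected the hydrogen to sit roughly midway between oxygen and carbon, and it thought the hydrogen would stay somewhat closer to oxygen. The forecaster judged that bond breaking and bond making would be roughly balanced, so that the transition state should be central.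

Now the calculation, starting with the geometry. Take the ring bond. The optimised structures show C5-C9 measuring 1.55 Å at the reactant end of the path and C5-C9 measuring 2.05 Å at the transition state. The forecast of 2.10 Å for C5-C9 is 0.05 Å longer than the calculated value and counts as a hit. Next, where is the hydrogen? On the oxygen side the computed path has O6-H6 measuring 0.97 Å at the reactant end of the path and O6-H6 measuring 1.22 Å at the transition state. For this length, the forecast of 1.30 Å for O6-H6 is 0.08 Å longer than the calculated value and counts as a hit. On the carbon side you find C9-H6 measuring 1.55 Å, and the path ends with C9-H6 measuring 1.10 Å at the product end of the path.

How far has each bond come? One convention is needed: by bond order is meant the Wiberg bond order in the IAO basis, by charge the IAO charge, at B3LYP-D3(BJ)/def2-SVP. With that in hand, C5-C9 has covered 61% of the way to its product bond order at the transition state, and O6-H6 has covered 57% of the way to its product bond order. For the new bond, C9-H6 has covered 28% of the way to its product bond order. By this measure bond breaking runs ahead of bond making, whereas the forecaster had expected a rough balance. You can also take the three at once: on average the three forming and breaking bonds stand at 48% of their change in bond order. On the position of the saddle point, the blind forecast that the transition state would be central holds: the saddle point is central.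

That leaves the energy, and again a convention comes in front: barriers are counted from the minimum at the reactant end of the path; unless something else is named they are given in electronic energy, in the gas phase, at ωB97M-V/def2-TZVP//B3LYP-D3(BJ)/def2-SVP. How high is the climb? The calculation finds a 64.2 kcal/mol barrier in electronic energy above the minimum at the reactant end of the path at ωB97M-V/def2-TZVP//B3LYP-D3(BJ)/def2-SVP in the gas phase. Set against that number, the blind forecast of 44.0 kcal/mol for the barrier in electronic energy above the minimum at the reactant end of the path at ωB97M-V/def2-TZVP//B3LYP-D3(BJ)/def2-SVP in the gas phase lies 20.2 kcal/mol under the calculated value.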